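`Nc1ncnc2c1ncn2[CH2:1][C@@:11]1([OH:5])[CH2:8][CH2:7][C@@H:6]([NH:3][CH3:2])[CH2:9][C@H:12]1[OH:4]`

A: Look first at what hangs on the ring: a hydroxyl on C12, a methylamino group on C6, and on C11 a second hydroxyl beside the methylene C1, which carries an adenine through a ring nitrogen.

B: Draw it for me.

A: Here it is: `Nc1ncnc2c1ncn2[CH2:1][C@@:11]1([OH:5])[CH2:8][CH2:7][C@@H:6]([NH:3][CH3:2])[CH2:9][C@H:12]1[OH:4]`

B: The moving part is then the ring of carbons C6-C7-C8-C11-C12-C9. Both hydroxyls sit on the neighbouring carbons C11 and C12, and only the methylene C9 lies between C12 and C6.

A: What happens here is a cyclohexane ring leaving its chair.

B: Where do the geometries come from?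

A: The origin of both energies and geometries is OrbMol v2, which is a neural network potential.

B: The drawing leaves the directions open. Where do the groups point at the start?

A: The chair is the one in which N3 on C6 is axial, O5 on C11 is axial, C1 on C11 is equatorial and O4 on C12 is axial. The path starts from this chair, which need not be the lower one.

B: And where does the ring arrive?

A: From the chair the ring moves to a twist-boat. The step ends before the inverted chair, which was left out.

B: Which bonds outside the ring join in?

A: A turn about N3-C6 comes with the motion. A turn about C12-O4 comes with the motion.

B: Does H4, the hydrogen on O4, stay beside N3 along the way?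

A: At the saddle point the distance H4···N3 is 3.6 Å; it is 1.9 Å in the chair and 4.4 Å in the twist-boat.

B: What was the model trained on?

A: The potential was built to copy ωB97M-V with def2-TZVPD.

B: And what does the climb cost?

A: Barriers start from the starting minimum, in gas-phase electronic energy. Leaving the chair takes a barrier of 16.1 kcal/mol. The path was traced from one initial conformer.

B: Where does that leave the far end?

A: The second minimum sits 10.8 kcal/mol above the first. The twist-boat then needs 5.3 kcal/mol for the reverse step.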